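Two bonds have to change in `S(c1ccc(F)cc1F)c1c(N2[C@@H]3C[N:4]([C@H](C2)C3)C(C)C)cc2c(CNC(=O)N2c2c(cccc2Cl)Cl)n1.C[CH2:3][Br:7]>>CC(C)[N@+:4]1([CH2:3]C)C[C@@H]2C[C@H]1CN2c1cc2c(nc1Sc1ccc(F)cc1F)CNC(=O)N2c1c(Cl)cccc1Cl.[Br-:7]`: N4-C3 forms and C3-Br7 breaks. N4 is the ring nitrogen that bears the isopropyl group, and C3 is the methylene carbon of the bromoethane, the carbon that carries Br7. In the substrate N4 has three carbon neighbours and no formal charge; in the product it has four, C3 among them, and a formal positive charge, while Br7 is a bromide anion. The change drawn is an SN2 attack on an alkyl halide by a tertiary amine.

What has to be known before a barrier for this step means anything? Which kind of energy is meant, and from which zero is it counted? To fix the terms, gas-phase electronic energy is meant, measured from the separate molecules, except where stated. The origin of geometries and energies is OrbMol v2, a neural network potential. On those terms the step faces a 20.8 kcal/mol barrier above the isolated molecules, in electronic energy. The path started from one starting conformer.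

Can that figure stand alone, with the vibrations left out of it? The next kind of energy on hand brings them in, and a sceptic asks how it treats the soft ones. Low modes after Grimme place each vibration's entropy between that of a harmonic oscillator and that of a free rotor, the softer the vibration the closer to the rotor, while zero-point energy and enthalpy stay harmonic. The calculation now arrives at a 37.1 kcal/mol barrier above the isolated molecules, in free energy (1 atm, 298 K, low modes treated after Grimme). On the scale of free energy, the barrier from the separated molecules stands 16.3 kcal/mol above its value in electronic energy.

One question is open: what is the zero? Two partners offer two of them, the molecules apart or the two sitting together as one bound pair. Back in electronic energy, the step faces a 31.8 kcal/mol barrier above the partners' complex, in electronic energy. From the complex of the two partners the electronic barrier is 11.0 kcal/mol higher than from the separate molecules. The fourth figure for this one saddle point is a 33.7 kcal/mol barrier above the complex of both partners, in free energy. The potential imitates ωB97M-V in def2-TZVPD.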